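`[H]/[N:7]=[CH:1]/[C:8](=C)[C:9]#N`

What does a methyl group in place of the hydrogen on N7 do to the shift of the cyano group from C8 to N7?

The hydrogen member starts from `[H]/[N:7]=[CH:1]/[C:8](=C)[C:9]#N` and the methyl member from `C=[C:8]([C:9]#N)/[CH:1]=[N:7]/C`. In both, N7 is the imine nitrogen, doubly bonded to C1. C1 is joined to C8, and C8 carries the cyano carbon C9 and a methylene end. The one change stands on N7: a hydrogen in one member, a methyl group in the other. N7 gains a bond: N7-C9 forms and C8-C9 breaks. In the same step C1-N7 drops to a single bond and C8-C1 rises to a double bond, giving `C=C=CNC#N` and `C=C=CN(C)C#N`. The reacting atoms form a ring of four atoms at the transition state. The varied group therefore sits directly on an atom that gains a bond.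

The forecaster reasoned that the move of the cyano carbon onto N7 would build negative character on C9 and positive character along the framework from C8 to N7, most of all at the nitrogen. A methyl group on N7 should donate electron density and make the nitrogen lone pair more available for the bond to C9. The methyl group should also help the reactant imine, but the transition state should profit more. The forecaster concluded that the methyl member would have the lower barrier, and it guessed the size of the gap between the two as well.

The level is ωB97M-V/def2-TZVP//B3LYP-D3(BJ)/def2-SVP in the gas phase and the energies are given in electronic energy, unless something else is named; a barrier is counted from the minimum at the reactant end of the path. The blind forecast that the methyl member would have the lower barrier holds: the barrier in electronic energy above the minimum at the reactant end of the path at ωB97M-V/def2-TZVP//B3LYP-D3(BJ)/def2-SVP in the gas phase for the hydrogen member, 77.8 kcal/mol, is higher than that for the methyl member, 75.1 kcal/mol. On the size of the gap, the blind forecast of 2.0 kcal/mol for the gap by which the methyl member would lie below the other, both barriers taken in electronic energy above the minimum at the reactant end of the path at ωB97M-V/def2-TZVP//B3LYP-D3(BJ)/def2-SVP in the gas phase, came out 0.7 kcal/mol too small, which counts as a hit. Set side by side, the barrier in electronic energy above the minimum at the reactant end of the path at ωB97M-V/def2-TZVP//B3LYP-D3(BJ)/def2-SVP in the gas phase of the methyl member lies 2.7 kcal/mol below that of the hydrogen member.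

Now to the saddle points. Take N7-C9, the new bond on the varied atom, and then C8-C9, the bond that breaks. The hydrogen member has N7-C9 at 1.46 Å and C8-C9 at 1.84 Å at the transition state of the hydrogen member. The methyl member has N7-C9 at 1.45 Å and C8-C9 at 1.87 Å at the transition state of the methyl member. By bond order is meant the Wiberg bond order in the IAO basis, at B3LYP-D3(BJ)/def2-SVP. With that measure in hand, the two members are about the same in the N7-C9 distance, the share of its change in bond order that N7-C9 has made and the share of its change in bond order that C8-C9 has made, all at the transition state. Within each member, at the transition state of the hydrogen member, N7-C9 is further along than C8-C9, and at the transition state of the methyl member, C8-C9 is less advanced than N7-C9. As to the position on the path, the transition state is late in both members. For the end of the path, the reaction energy in electronic energy between the minima at the two ends of the path at ωB97M-V/def2-TZVP//B3LYP-D3(BJ)/def2-SVP in the gas phase for the hydrogen member, 24.0 kcal/mol, is lower than that for the methyl member, 25.8 kcal/mol.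

One further pair of barriers closes the answer. The hydrogen member shows a barrier for the hydrogen member of 71.6 kcal/mol in electronic energy above the minimum at the reactant end of the path at B3LYP-D3(BJ)/def2-SVP in the gas phase. The methyl member shows a barrier for the methyl member of 69.3 kcal/mol in electronic energy above the minimum at the reactant end of the path at B3LYP-D3(BJ)/def2-SVP in the gas phase.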